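`C=C/[CH:8]=[N+:9](/C)[CH2-:5].CS[C:1]#[CH:3]`

The ring in which the bonds change has five atoms: C8, N9 and C5 from one partner, C1 and C3 from the other. The reaction as drawn is `C=C/[CH:8]=[N+:9](/C)[CH2-:5].CS[C:1]#[CH:3]>>C=C[C@H:8]1[N:9](C)[CH2:5][C:1](SC)=[CH:3]1`. As drawn, from left to right, this step is a 1,3-dipolar cycloaddition of an azomethine ylide to an alkyne.

In the left-hand partner, `C=C/[CH:8]=[N+:9](\[CH2-:5])C`, N9 carries a methyl group and a formal positive charge, C5 is a methylene end with a formal negative charge, and C8 bears a vinyl group and a hydrogen. In the other partner, `[CH:3]#[C:1]SC`, a triple bond joins C1 and C3; C1 bears the methylthio group and C3 bears a hydrogen. Now read across to the product, `C=C[C@@H:8]1[CH:3]=[C:1](SC)[CH2:5][N:9]1C`. Two bonds form: C8-C3 and C5-C1. So C3, the carbon with the hydrogen, meets C8, the carbon with the vinyl group, and C1, the carbon with the sulfur group, meets the methylene end C5. C8-N9 drops to a single bond. C3-C1 is a triple bond on the left and a double bond on the right. The formal charges on N9 and C5 are gone on the right. The vinyl group takes no part in the drawn bond changes: its double bond is there on both sides. The new ring holds one nitrogen and four carbons.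

What is open can be asked one matter at a time, going along the path from the left-hand side to the right. Unless the sentence names something else, read every energy as electronic energy at B3LYP-D3(BJ)/def2-SVP in the gas phase and every barrier as measured from the complex of the two partners. Bond orders are Wiberg bond orders in the IAO basis.

Look at C8-C3 and C5-C1: 1% into the stretch of the path in which the bonds change, the electronic energy at B3LYP-D3(BJ)/def2-SVP in the gas phase stands at 1.6 kcal/mol above the complex of the two partners; C8-C3 is 2.73 Å long (bond order 0.08), C5-C1 is 2.75 Å long (0.07).

Where does the transition state lie on the path? The transition state comes at 26% of the stretch of the path in which the bonds change. And how high is that point? The climb comes out as a barrier of 3.4 kcal/mol at B3LYP-D3(BJ)/def2-SVP in the gas phase, in electronic energy, above the complex of the two partners. Beside it stands a barrier of 3.5 kcal/mol at ωB97M-V/def2-TZVP//B3LYP-D3(BJ)/def2-SVP in the gas phase, in electronic energy, above the complex of the two partners.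

How far have the two forming bonds come at the transition state? At the transition state the two forming bonds stand, on average, at 19% of their change in bond order; under 40% counts as early and over 60% as late, so it is early; the per cent of the stretch measures something else, the place on the way. Along the path the bonds change in one stage.

Back to C8-C3 and C5-C1: 48% into the stretch of the path in which the bonds change, the electronic energy at B3LYP-D3(BJ)/def2-SVP in the gas phase stands at 2.9 kcal/mol below the complex of the two partners; C8-C3 is 2.21 Å long (bond order 0.47), C5-C1 is 2.17 Å long (0.50).

At 48% of that stretch the path is not yet at its end: the energy there lies 69.7 kcal/mol above the minimum at the product end of the path. The step as a whole has a reaction energy of -72.6 kcal/mol at B3LYP-D3(BJ)/def2-SVP in the gas phase, in electronic energy, between the minima at the two ends of the path.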